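`[CH2:5]=[N+:2]=[N-:6].CCOC(=O)C[C:8]#[CH:4]`

The ring of atoms in which the bonds change has five members, C5, N2, N6, C8 and C4, drawn in the reaction `[CH2:5]=[N+:2]=[N-:6].CCOC(=O)C[C:8]#[CH:4]>>CCOC(=O)C[C:8]1=[CH:4][CH2:5][N:2]=[N:6]1`. One partner is diazomethane, a chain of three atoms: the methylene carbon C5, the central nitrogen N2, which carries the formal positive charge, and the terminal nitrogen N6, which carries the formal negative charge. The other partner is a terminal alkyne with an ethyl ester group. Its triple bond runs between C4, which bears the alkyne hydrogen, and C8, which bears a methylene group, and that methylene group leads on to the ester carbonyl carbon. Two bonds form as the partners meet: C5-C4 joins the methylene end of the diazo chain to the unsubstituted alkyne carbon, and N6-C8 joins its nitrogen end to the substituted one. C5-N2 drops to a single bond, and C4-C8 drops to a double bond. The product is a neutral ring of five atoms. In it C5 bears two ring neighbours beside its two hydrogens, and N6, formerly terminal, now bears C8.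

This reaction's class has a card (the numbers of one class's reactions, counted together), which rests on 31 reactions of our own computing; each is, as drawn, a 1,3-dipolar cycloaddition of a diazo compound to an alkyne; all of them pair a diazo compound with a terminal alkyne; of each the card counts the path that bonds the substituted carbon of the alkyne to the nitrogen end of the dipole. A barrier counts from the separated molecules; all energies are electronic, at ωB97M-V/def2-TZVP//B3LYP-D3(BJ)/def2-SVP in the gas phase. The card's barriers have a median of 15.5 kcal/mol; eight of ten lie between 10.4 kcal/mol and 18.7 kcal/mol. Estimating each member by the median of all the others gives a mean absolute error of 2.5 kcal/mol, and 55% of the members come out within two kcal/mol. Without this reaction in the count the card's median, its estimate, is 15.4 kcal/mol. For this reaction the calculation gives a barrier of 16.0 kcal/mol. This barrier lies inside the span in which eight of ten of the card's barriers lie. Estimate and calculation lie 0.6 kcal/mol apart, the estimate too low; on the mean the card errs by 2.5 kcal/mol, so this miss is the smaller. At the saddle point, eight of ten of the card's reactions show C5-C4 at 2.17 Å to 2.25 Å; estimate 2.22 Å, calculation 2.24 Å; eight of ten of the card's reactions show N6-C8 at 2.26 Å to 2.41 Å; estimate 2.34 Å, calculation 2.38 Å.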